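`COC(=O)[C@@H]1C[C@@H:5]2[CH:7]=[N:9][C@@:8]1(C)[N:6]=[N:3]2>>COC(=O)[C@@H]1C[CH:5]=[CH:7][N:9]=[C:8]1C.[N:3]#[N:6]`

`CS[C@H]1C[C@H:5]2[CH:7]=[N:9][C@:8]1(C)[N:6]=[N:3]2>>CS[C@H]1C[CH:5]=[CH:7][N:9]=[C:8]1C.[N:3]#[N:6]`

Taken from left to right as drawn, each of the two reactions is a retro-Diels-Alder loss of dinitrogen from the bridged adduct of an azine and an alkene or allene.

One group separates the methoxycarbonyl member from the methylthio member: a methoxycarbonyl group in the one, bonded through its carbonyl carbon, and a methylthio group in the other, bonded through sulfur. The left-hand side of each reaction is a single bicyclic molecule with three bridges of two atoms each. Its bridgeheads are C5 and C8. One bridge holds C7 and N9, a second holds N6 and N3, and the third holds a methylene carbon, bonded to C5, and the ring carbon that bears the changed group, bonded to C8. The right-hand side of each reaction holds two molecules: dinitrogen and a six-membered ring with one nitrogen atom. C8-N6 breaks, and N3-C5 breaks. C7-N9 drops to a single bond. C5-C7 rises to a double bond, C8-N9 rises to a double bond, and N6-N3 rises to a triple bond in the dinitrogen. On both sides of each reaction the changed group stands on the ring carbon next to C8, an atom whose bonds change, and the methylene carbon lies between that ring carbon and C5.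

The reaction energies compared are electronic ones, from the single level B3LYP-D3(BJ)/def2-SVP; which member has the lower, that is the more negative, reaction energy is said only for differences above 1.0 kcal/mol; right-hand side less left-hand side, taken between the separate, relaxed molecules of the two sides: that is either member's reaction energy; the same structures, those optimised in the gas phase, are used in both media.

The methoxycarbonyl member's reaction energy in the gas phase amounts to -31.6 kcal/mol, the methylthio member's to -33.7 kcal/mol: the methylthio member is lower in reaction energy by 2.1 kcal/mol.

In a conductor-like polarizable continuum model of acetonitrile, -29.6 kcal/mol is computed as the reaction energy of the methoxycarbonyl member, -31.2 kcal/mol as that of the methylthio member; the methylthio member's reaction energy is the lower of the two, by 1.6 kcal/mol.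

The difference, the methylthio member's reaction energy less the methoxycarbonyl member's, is itself a reaction energy: that of a formal exchange, the methylthio member's reaction run forwards and the methoxycarbonyl member's run backwards.

The methoxycarbonyl member's reaction energy shifts by +2.0 kcal/mol between the gas phase and the conductor-like model of acetonitrile; the methylthio member's shifts by +2.5 kcal/mol; the difference reads -2.1 kcal/mol in the gas phase and -1.6 kcal/mol in the conductor-like model of acetonitrile and so changes by 0.5 kcal/mol.

Within the class (416 counted pairs from 385 reactions), a pair's difference changes by a median of 0.3 kcal/mol, against 2.4 kcal/mol for a reaction energy alone, both as sizes; in eight pairs out of ten the change is 0.7 kcal/mol or less; for the 191 pairs that can be ranked in the gas phase, the ranking in the conductor-like model of acetonitrile is the same in 157, reversed in none and too close to call in 34; this pair was itself counted for the class.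

Looking ahead to the next pair of this class, carry the difference in the gas phase over unchanged; eight times out of ten the difference in the conductor-like model of acetonitrile lies within 0.7 kcal/mol of that; the lower member stays the lower in 157 of 191 pairs that can be ranked; for a single reaction energy the median shift is 2.4 kcal/mol: at least twice a difference's 0.3 kcal/mol; agreement between the two settings is counted; the accuracy of the continuum model is a separate matter.

Held against that rule, this pair's difference changes by 0.5 kcal/mol, within the rule's 0.7 kcal/mol; and the methylthio member keeps the lower reaction energy from the gas phase to the conductor-like model of acetonitrile.

How often such an estimate holds was counted on some computed cases of the class; for further cases it may hold less often.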